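The forecaster thought first of a hydrogen leaving a saturated carbon for a ketone oxygen while a new carbon-carbon bond closes. I start where it started, with the drawn structures. The reactant is `CC(=O)C(C)CC(C)N`. The product is `CC1CC(C)(N)C1(C)O`. With labels the whole step is `CC(C[CH:4](C)N)[C:8](C)=[O:6]>>CC1C[C:4](C)(N)[C:8]1(C)[OH:6]`.

I read the atoms. C4 bears a methyl group, an amino group and H4. C8 is the carbonyl carbon, with a methyl group and O6. Two chain carbons lie between C4 and C8, so the ring drawn in the product is a cyclobutane. C4-C8 forms. O6-H4 forms. C4-H4 breaks. C8-O6 drops to a single bond. That is the bookkeeping. Now the reasoning from the structures alone.

The forecaster reasoned that a saturated carbon-hydrogen bond has no pi system to lend it reactivity. It expected the hydrogen to move with hydride character while the carbonyl carbon turns pyramidal. The forecaster thought the amino group would help somewhat, since donation from nitrogen should steady positive character at the carbon that gives up the hydrogen. Against that, the forecaster argued that two quaternary centres would become directly bonded. It reasoned that a strong carbonyl pi bond would be traded for a small ring, so the step should cost energy overall. On those grounds it expected a very costly climb. The forecaster concluded that the transition state should be late. It pictured the hydrogen closer to oxygen than to carbon, with the old bond to carbon stretched and the new bond to oxygen still somewhat long.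

Now I go through the computed answer, one item at a time. Geometry comes before energy.

I begin with the bond that gives up the hydrogen. In the optimised reactant I find a C4-H4 distance of 1.11 Å at the reactant end of the path. At the saddle point the same pair shows a C4-H4 distance of 1.57 Å at the transition state. On this length, the forecast of 1.40 Å for C4-H4 came out 0.17 Å too short.

Next, the hydrogen's new partner. The saddle point has an O6-H4 distance of 1.31 Å. The forecast of 1.20 Å for O6-H4 came out 0.11 Å too short, which counts as a hit. For reference, the finished alcohol carries an O6-H4 distance of 0.97 Å at the product end of the path.

Then the ring closure. The two carbons stand at a C4-C8 distance of 2.01 Å at the transition state, and the closed ring has a C4-C8 distance of 1.58 Å at the product end of the path. The reacting atoms C4, H4, O6 and C8 form a ring of four atoms at the transition state.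

What moves in the reactive mode? The saddle point has a single imaginary frequency of 1909i cm-1. Within that mode, of the stretching of the three forming and breaking bonds in the imaginary mode, C4-H4 makes up 57%. Likewise, of the stretching of the three forming and breaking bonds in the imaginary mode, O6-H4 makes up 43%. And of the stretching of the three forming and breaking bonds in the imaginary mode, C4-C8 makes up 0%.

How far has each bond come? One convention is needed here: by bond order is meant the Wiberg bond order in the IAO basis, by charge the IAO charge, at B3LYP-D3(BJ)/def2-SVP. For the breaking bond, C4-H4 has made 82% of its change in bond order at the transition state. For the bond to oxygen, O6-H4 has made 32% of its change in bond order. For the carbon-carbon bond, C4-C8 has made 45% of its change in bond order. Over the set, the three forming and breaking bonds have made 53% of their change in bond order on average. As to where the saddle point lies on the path, the blind forecast that the transition state would be late does not hold: this is a central transition state.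

I check the charges on the travelling hydrogen and on oxygen. H4 goes from 0.12 e on H4 at the reactant end of the path to 0.37 e on H4 at the transition state. The hydrogen grows more positive, so the forecast that it would move with hydride character does not hold. O6 goes from -0.40 e on O6 at the reactant end of the path to -0.64 e on O6 at the transition state.

Energies remain. The convention: unless something else is named, an energy here is an electronic energy at ωB97M-V/def2-TZVP on geometries from B3LYP-D3(BJ)/def2-SVP in the gas phase, and a barrier is counted from the minimum at the reactant end of the path. The two ends of the path are separated by a reaction energy of 9.9 kcal/mol in electronic energy between the minima at the two ends of the path at ωB97M-V/def2-TZVP//B3LYP-D3(BJ)/def2-SVP in the gas phase. Along the way, the path has a single stage. Other functionals come into view now. One of them yields a barrier in electronic energy above the minimum at the reactant end of the path at B3LYP-D3(BJ)/def2-SVP in the gas phase that comes to 85.1 kcal/mol. A second yields a barrier in electronic energy above the minimum at the reactant end of the path at M06-2X/def2-TZVP//B3LYP-D3(BJ)/def2-SVP in the gas phase that comes to 85.5 kcal/mol. The reference value is a barrier in electronic energy above the minimum at the reactant end of the path at ωB97M-V/def2-TZVP//B3LYP-D3(BJ)/def2-SVP in the gas phase that comes to 85.3 kcal/mol. Against that height, the blind forecast of 55.0 kcal/mol for the barrier in electronic energy above the minimum at the reactant end of the path at ωB97M-V/def2-TZVP//B3LYP-D3(BJ)/def2-SVP in the gas phase came out 30.3 kcal/mol too low.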